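Student: When somebody quotes the barrier of this cycloaddition, which number do they mean?

Tutor: Start with the structures. The diene `[CH2:9]=[CH:8]/[CH:6]=[CH:7]/C#N` carries a cyano group on C7, at one end of the chain that runs C7, C6, C8, C9; the other end, C9, is a plain methylene. The partner `[CH2:2]=[CH:3]C(=O)C(F)(F)F` has a terminal alkene, C2 and C3, and C3 bears a carbonyl group that is itself bonded to a trifluoromethyl group. In the product `N#C[C@@H:7]1[CH:6]=[CH:8][CH2:9][CH2:2][C@@H:3]1C(=O)C(F)(F)F` two new bonds have closed a ring: C9-C2 forms and C7-C3 forms. C8-C6 rises to a double bond, while C9-C8, C6-C7 and C2-C3 each drop to a single bond.

The forecaster reasoned that the trifluoromethyl ketone would pull electron density out of the alkene and make it eager to accept electrons. It reasoned that the cyano group should weaken the diene as a donor, so that the pair would be mismatched. The barrier was therefore expected to lie below that of an unsubstituted pair, yet above that of a well-matched one. For the reaction energy, the forecaster thought that trading two pi bonds for two sigma bonds should release much energy, and that the conjugation given up on both sides would cost some of it.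

Now a convention is needed: unless something else is named, an energy here is an electronic energy at ωB97M-V/def2-TZVP on geometries from B3LYP-D3(BJ)/def2-SVP in the gas phase, and a barrier is counted from the separated molecules. For this saddle point the calculation finds a barrier in electronic energy above the separated molecules at ωB97M-V/def2-TZVP//B3LYP-D3(BJ)/def2-SVP in the gas phase that comes to 14.4 kcal/mol. On that height, the blind forecast of 19.0 kcal/mol for the barrier in electronic energy above the separated molecules at ωB97M-V/def2-TZVP//B3LYP-D3(BJ)/def2-SVP in the gas phase was 4.6 kcal/mol too high. The blind forecast of -37.0 kcal/mol for the reaction energy in electronic energy between the separate, relaxed molecules of the two sides at ωB97M-V/def2-TZVP//B3LYP-D3(BJ)/def2-SVP in the gas phase was 4.7 kcal/mol too high.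

The starting point of the count can be moved. With the two molecules already in contact, the same saddle point has a barrier in electronic energy above the complex of the two partners at ωB97M-V/def2-TZVP//B3LYP-D3(BJ)/def2-SVP in the gas phase that comes to 15.4 kcal/mol. At the level of the geometries, counted from the complex of the two partners the barrier in electronic energy at B3LYP-D3(BJ)/def2-SVP in the gas phase is 3.7 kcal/mol higher than counted from the separated molecules. One caution: in a basis of this size each partner borrows the other's basis functions once the two are close, which lowers the complex and the transition state by a few kcal/mol against the separated molecules (basis-set superposition).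

Finally the level can be changed on fixed geometries: the barrier in electronic energy above the separated molecules in the gas phase, always with the saddle point and the minima on both sides as optimised at B3LYP-D3(BJ)/def2-SVP, comes to 6.1 kcal/mol at B3LYP-D3(BJ)/def2-SVP, 11.1 kcal/mol at B3LYP-D3(BJ)/def2-TZVP, 10.6 kcal/mol at ωB97X-D/def2-SVP and 14.4 kcal/mol at ωB97M-V/def2-TZVP. Taking the basis set alone, in electronic energy in the gas phase, the change from B3LYP-D3(BJ)/def2-SVP to B3LYP-D3(BJ)/def2-TZVP//B3LYP-D3(BJ)/def2-SVP raises the barrier, counted from the separated molecules, by 5.0 kcal/mol. With the functional exchanged, in electronic energy in the gas phase, the change from B3LYP-D3(BJ)/def2-SVP to ωB97X-D/def2-SVP//B3LYP-D3(BJ)/def2-SVP raises the barrier, counted from the separated molecules, by 4.5 kcal/mol.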